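How close can a forecast get to this transition state from the drawn structures alone?

Let us begin with what the forecaster could see: the structures, the bonds that change, the level and the medium. It could see no number from the calculation. The step as drawn is `CC(=O)O[C:2]([CH:1]=[CH2:8])=[CH2:9].N#C[C:6]#[CH:5]>>CC(=O)O[C:2]1=[CH:1][CH2:8][C:6](C#N)=[CH:5][CH2:9]1`. As drawn, from left to right, this step is a Diels-Alder reaction with an alkyne as the dienophile. Partner A is `[CH2:8]=[CH:1][C:2](=[CH2:9])OC(C)=O`, which bears C1, C2, C8 and C9, and partner B is `[CH:5]#[C:6]C#N`, which bears C5 and C6.

Read the drawing slowly. C8 and C9 are the two methylene ends of partner A, and the ester group stands on C2, between C1 and C9. In partner B the cyano group stands on C6, and C5 carries a hydrogen. Two bonds form, C8-C6 and C9-C5, and a six-membered ring closes through C1, C2, C9, C5, C6 and C8. In that ring C1-C2 rises to a double bond, while C8-C1 and C2-C9 each drop to a single bond. C6-C5, drawn triple in partner B, is drawn double in the product.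

The forecaster reasoned from the two substituents. It thought the ester oxygen on C2 would push some electron density into the diene and make C9 the best nucleophilic end. It reasoned that the cyano group on C6 would pull density out of the alkyne and leave C5 as the best electrophilic site. Joining C9 to C5 should then pair the best donor site with the best acceptor site, and that pairing should give a barrier below that of an unactivated diene and alkyne. From this pairing the forecaster guessed a figure for the barrier. The same pairing should make the two new bonds uneven, with C9-C5 the more advanced and C8-C6 lagging. The forecaster guessed a length for each of them. It argued that so strongly exothermic a step should not have a late transition state. It concluded from the long forming bonds and the partly bent diene that the transition state would be central.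

Now we can turn to the calculation, and the height of the climb comes next. For everything that follows, energies are given in electronic energy at M06-2X/def2-TZVP//B3LYP-D3(BJ)/def2-SVP in the gas phase and a barrier is counted from the separated molecules, unless something else is named. The barrier in electronic energy above the separated molecules in the gas phase, always with the saddle point and the minima on both sides as optimised at B3LYP-D3(BJ)/def2-SVP, comes to 12.4 kcal/mol at B3LYP-D3(BJ)/def2-SVP, 14.4 kcal/mol at B3LYP-D3(BJ)/def2-TZVP, 15.1 kcal/mol at M06-2X/6-31G(d), 18.5 kcal/mol at ωB97X-D/def2-TZVP and 17.8 kcal/mol at M06-2X/def2-TZVP. The blind forecast of 18.5 kcal/mol for the barrier in electronic energy above the separated molecules at M06-2X/def2-TZVP//B3LYP-D3(BJ)/def2-SVP in the gas phase came out 0.7 kcal/mol too high, which counts as a hit. Over the whole step the calculation arrives at a reaction energy that comes to -67.1 kcal/mol between the separate, relaxed molecules of the two sides, in electronic energy at M06-2X/def2-TZVP//B3LYP-D3(BJ)/def2-SVP in the gas phase.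

Next we look at the geometry of the saddle point, one forming bond at a time. The optimised structure has a C8-C6 distance of 2.59 Å at the transition state. The forecast of 2.45 Å for C8-C6 came out 0.14 Å too short, which counts as a hit. The second new bond appears in the same structure with a C9-C5 distance of 2.06 Å. The forecast of 2.15 Å for C9-C5 came out 0.09 Å too long, which counts as a hit. The finished ring has a C8-C6 distance of 1.51 Å at the product end of the path and a C9-C5 distance of 1.50 Å.

Distances alone leave open how much bonding is present, so we also need the electrons. The charges are IAO charges and the bond orders are of Wiberg's kind, in the IAO basis, at B3LYP-D3(BJ)/def2-SVP. Of the two possible orbital pairings, the gap from the HOMO of partner B to the LUMO of partner A at B3LYP-D3(BJ)/def2-SVP, 7.5 eV, is larger than the gap from the HOMO of partner A to the LUMO of partner B at B3LYP-D3(BJ)/def2-SVP, 4.8 eV. Charge crosses between the molecules as well: partner A has given up 0.15 e of charge at the transition state, and partner B has taken up 0.15 e of charge at the transition state.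

Within partner A the saddle point carries a bond order of 1.26 for C1-C2 at the transition state, a bond order of 1.67 for C8-C1 and a bond order of 1.45 for C2-C9. Partner B shows a bond order of 2.36 for C6-C5. For the two new bonds, the bond order of C8-C6 at the transition state, 0.19, is smaller than that of C9-C5, 0.41. Put as progress, C8-C6 stands at 18% of its change in bond order at the transition state, and C9-C5 stands at 40% of its change in bond order. On average the two forming bonds stand at 29% of their change in bond order. The calculation assigns this point a synchronicity of 0.63 at the transition state. The path runs in one stage, and along the path C8-C6 lags behind C9-C5.

That leaves the look of the transition state as a whole. The blind forecast that the transition state would be central does not hold: the transition state is early.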